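`C[C:5]#[N+:7][S-:4].C[C:6](C)=[CH:8]OC(F)(F)F>>C[C:5]1=[N:7][S:4][C:6](C)(C)[C@@H:8]1OC(F)(F)F`

`N#CC[C:5]#[N+:7][S-:4].C[C:6](C)=[CH:8]OC(F)(F)F>>C[C:6]1(C)[S:4][N:7]=[C:5](CC#N)[C@H:8]1OC(F)(F)F`

The two reactions drawn here belong to one class: read from left to right, each is a 1,3-dipolar cycloaddition of a nitrile sulfide to an alkene.

The alkene is the same in the methyl member and the cyanomethyl member: C6 carries two methyl groups, and C8 carries one hydrogen and a trifluoromethoxy group, attached through its oxygen. The three-atom unit of the nitrile sulfide is shared as well: C5 is triple-bonded to N7, N7 is bonded to S4, and the drawing puts a plus charge on N7 and a minus charge on S4.

Draw the arrows and the bond changes are the same in each reaction. Two bonds form, C5-C8 and S4-C6, and no bond is drawn as breaking. C8-C6 drops to a single bond, and C5-N7 goes from triple as drawn to double as drawn. The nitrogen-sulfur link stays in place. Each product is a five-membered ring with sulfur and nitrogen as neighbours, and it carries no formal charges as drawn.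

One group is changed, and it is the group on C5. In the methyl member this is a methyl group; in the cyanomethyl member it is a methylene carbon carrying a cyano group. C5 gains a bond, so the changed group sits directly on a reacting atom, and the methylene carbon separates the cyano group from C5. The ring of the methyl member's product has a methyl group at C5, and that of the cyanomethyl member's product has a cyanomethyl group there. In both products, C6 holds the two methyl groups and C8 holds the trifluoromethoxy group.

No structure is optimised anew in the solvent model: the geometries are the gas-phase ones; for either member a barrier is the height above the separated molecules; a gap is called only where it is larger than 1.0 kcal/mol; electronic energy and the level B3LYP-D3(BJ)/def2-SVP hold for every barrier here.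

The methyl member comes to a barrier of 7.7 kcal/mol in the gas phase, the cyanomethyl member to one of 3.8 kcal/mol; the gap is 3.9 kcal/mol, and the lower barrier is the cyanomethyl member's.

In a conductor-like polarizable continuum model of toluene, the methyl member has a barrier of 9.6 kcal/mol and the cyanomethyl member one of 5.6 kcal/mol; the gap is 4.0 kcal/mol, and the lower barrier is the cyanomethyl member's.

Going from the gas phase to the conductor-like model of toluene, the barrier of the methyl member moves by +1.9 kcal/mol, that of the cyanomethyl member by +1.8 kcal/mol; with its sign, as the cyanomethyl member's barrier less the methyl member's, the gap reads -3.9 kcal/mol and then -4.0 kcal/mol: a move of 0.1 kcal/mol.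

With 522 pairs of 364 reactions of this class counted, barriers move by 1.5 kcal/mol in the median, gaps by 0.3 kcal/mol, each taken without its sign; in eight of ten pairs the gap moves by 0.6 kcal/mol at most; counted over the 284 pairs whose gap is called in the gas phase: the same order in the conductor-like model of toluene in 258, the other order in none, too close to call in 26; the count holds this pair too.

As for a further pair of this class, what the gap is in the gas phase serves as the estimate in the conductor-like model of toluene, and 0.6 kcal/mol is what eight of ten keep within; a barrier by itself moves by 1.5 kcal/mol in the median, at least twice as far as a gap (0.3 kcal/mol); what is counted is how the change of medium carries through a pair, not the error of the continuum model.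

With 0.1 kcal/mol, the move of this pair's gap lies within the 0.6 kcal/mol that eight of ten keep; and the order stands: the lower barrier is the cyanomethyl member's in the gas phase and in the conductor-like model of toluene.

How often such an estimate holds was counted on some computed cases of the class; for further cases it may hold less often.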